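`CC(C)[S@:5](=[O:7])[S:9][CH2:4]c1ccccc1Cl`

The forecaster thought of the sulfinyl oxygen O7 on seeing this drawing: `CC(C)[S@:5](=[O:7])[S:9][CH2:4]c1ccccc1Cl>>CC(C)[S:5][OH:7].Clc1ccccc1[CH:4]=[S:9]`.

As drawn, from left to right, this step is a syn elimination of a thiosulfinate over five centres, giving a thiocarbonyl compound and a sulfenic acid.

What can you read off the structures before anyone computes anything? On the left, S5 carries O7 and the isopropyl group. S5 is joined to S9, S9 is joined to C4, and C4 carries H4 and the chlorophenyl ring. Now count the bonds that the drawing changes: one forms and two break. H4-O7 forms, H4-C4 breaks and S9-S5 breaks. Meanwhile S5-O7 drops to a single bond and C4-S9 rises to a double bond.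

Now follow the forecaster. It reasoned that O7 would act as an internal base and reach over for H4. The forecaster pictured the electrons of H4-C4 flowing into the new double bond between C4 and S9 as S9-S5 stretched and broke. How high should the barrier be? The forecaster judged the sulfur-sulfur bond weak enough to stretch cheaply. It reasoned that conjugation with the ring would help the new double bond along. The forecaster judged the chlorine and the isopropyl group to matter little for the picture. It expected a barrier under that of a comparable elimination from a simple sulfoxide because a sulfur-sulfur bond would break there in place of a carbon-sulfur bond. And the lengths? H4-O7 should be somewhat stretched beyond a finished bond at the transition state. S9-S5 should be stretched well past a normal single bond and should still fall short of separation. The forecaster concluded that the transition state would be central.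

Now you can open the calculation, where the level is ωB97M-V/def2-TZVP//B3LYP-D3(BJ)/def2-SVP in the gas phase, the energies are given in enthalpy and a barrier is counted from the reactant at its lowest located minimum, unless something else is named. How high is the climb? Here is the spread over the methods: on the geometries optimised at B3LYP-D3(BJ)/def2-SVP, the saddle point's and those of the minima on both sides, the barrier in enthalpy above the reactant at its lowest located minimum in the gas phase comes to 12.0 kcal/mol at B3LYP-D3(BJ)/def2-SVP, 17.0 kcal/mol at M06-2X/6-311+G(d,p), 11.7 kcal/mol at PBE0-D3(BJ)/def2-SVP, 18.8 kcal/mol at ωB97X-D/6-311+G(d,p) and 22.7 kcal/mol at ωB97M-V/def2-TZVP.

The blind forecast of 24.0 kcal/mol for the barrier in enthalpy above the reactant at its lowest located minimum at ωB97M-V/def2-TZVP//B3LYP-D3(BJ)/def2-SVP in the gas phase turned out 1.3 kcal/mol too high, which counts as a hit.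

For the whole step, you then meet a reaction energy of 19.8 kcal/mol in enthalpy between the separate, relaxed molecules of the two sides at ωB97M-V/def2-TZVP//B3LYP-D3(BJ)/def2-SVP in the gas phase.

Leave the energies there and turn to the geometry, beginning with the hydrogen in motion. The path opens with an H4-C4 distance of 1.10 Å at the reactant end of the path, and the transition state has an H4-C4 distance of 1.37 Å at the transition state. What about the bond that H4 is making with oxygen? The path closes with an H4-O7 distance of 0.98 Å at the product end of the path, and the transition state has an H4-O7 distance of 1.23 Å at the transition state.

The forecast of 1.30 Å for H4-O7 turned out 0.07 Å too long, which counts as a hit.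

Move along the chain to the two sulfur atoms. The path opens with an S9-S5 distance of 2.23 Å at the reactant end of the path, and the transition state has an S9-S5 distance of 2.55 Å at the transition state.

As for that sulfur-sulfur distance, the forecast of 2.55 Å for S9-S5 turned out exactly right, which counts as a hit.

The chain of atoms from H4 round to S5 shows an angle H4-C4-S9-S5 of -3° at the transition state.

How far has each bond come, and what do the atoms carry? Charges are IAO charges and bond orders are Wiberg bond orders in the IAO basis, at B3LYP-D3(BJ)/def2-SVP. Take the charges on the sulfinyl group, one atom at a time. S5 starts with a charge of 0.92 e on S5 at the reactant end of the path and arrives with a charge of 0.68 e on S5 at the transition state. O7 starts with a charge of -0.81 e on O7 at the reactant end of the path and arrives with a charge of -0.64 e on O7 at the transition state. The travelling atom starts with a charge of 0.16 e on H4 at the reactant end of the path and arrives with a charge of 0.25 e on H4 at the transition state.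

Now the bonds themselves. The transition state has a bond order of 0.45 for H4-O7 and a bond order of 0.43 for H4-C4. Two neighbours belong here too, with a bond order of 1.31 for C4-S9 and a bond order of 1.11 for S5-O7. You can compare the two breaking bonds directly: the bond order of H4-C4 at the transition state, 0.43, and that of S9-S5, 0.45, are about the same.

Turn those orders into progress, and you get a clearer view of the hydrogen transfer: H4-O7 has made 54% of its change in bond order at the transition state, and H4-C4 has made 57% of its change in bond order. At the transition state, H4-C4 and H4-O7 are about equally far along. Along the path H4-C4 and H4-O7 change together. For the sulfur-sulfur bond, S9-S5 has made 47% of its change in bond order at the transition state.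

How many stages are there? The path runs in one stage. On average the three forming and breaking bonds stand at 53% of their change in bond order at the transition state.

Where, then, does the transition state stand on the path? The blind forecast that the transition state would be central holds: this is a central transition state.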